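The question: how high is the barrier of the step `C/[CH:5]=[CH:8]\[CH:7]=[O:2].CO/[CH:3]=[CH:9]\C>>CO[C@@H:3]1[O:2][CH:7]=[CH:8][C@@H:5](C)[C@@H:9]1C` at each of three levels of theory, and what reaction energy goes with each barrier? Two bonds have to be made, C5-C9 and O2-C3. C5-C8 drops to a single bond, C9-C3 drops to a single bond and C7-O2 drops to a single bond, while C8-C7 rises to a double bond. As drawn, no two atoms lose their link altogether. In the first reactant C5 carries a methyl group and C7 bears O2; in the second, C3 bears the methoxy group and C9 a methyl group. In the product O2 is bonded to C3 and C7, and C5 to C9 and C8, so a ring of six atoms is closed. As drawn, from left to right, this step is a hetero-Diels-Alder reaction of a heterodiene with an alkene.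

The calculation locates a saddle point that is endo, and there the reacting atoms form a ring of six atoms. That saddle point and the minima on both sides were optimised at B3LYP-D3(BJ)/def2-SVP, the level of the geometries; each other level is a single point on them. What barrier and reaction energy belong to the level of the geometries? What do the other two levels give, and by how much does each of their barriers differ from it?

What follows is electronic energy at B3LYP-D3(BJ)/def2-SVP in the gas phase, with each barrier counted from the separated molecules, wherever nothing else is named. The saddle point carries a 12.4 kcal/mol barrier above the separated molecules, in electronic energy at B3LYP-D3(BJ)/def2-SVP in the gas phase. For the two sides the calculation finds a reaction energy that comes to -34.8 kcal/mol between the separate, relaxed molecules of the two sides, in electronic energy at B3LYP-D3(BJ)/def2-SVP in the gas phase.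

The next level keeps the basis set and takes up another functional. Its single point gives the saddle point a 10.6 kcal/mol barrier above the separated molecules, in electronic energy at PBE0-D3(BJ)/def2-SVP//B3LYP-D3(BJ)/def2-SVP in the gas phase. The two sides are then separated by a reaction energy that comes to -43.4 kcal/mol between the separate, relaxed molecules of the two sides, in electronic energy at PBE0-D3(BJ)/def2-SVP//B3LYP-D3(BJ)/def2-SVP in the gas phase. Set against B3LYP-D3(BJ)/def2-SVP, PBE0-D3(BJ)/def2-SVP//B3LYP-D3(BJ)/def2-SVP lowers the barrier, counted from the separated molecules, by 1.8 kcal/mol; both barriers are in electronic energy in the gas phase.

The last level keeps this second functional and changes the basis set. Its single point gives the saddle point a 13.8 kcal/mol barrier above the separated molecules, in electronic energy at PBE0-D3(BJ)/def2-TZVP//B3LYP-D3(BJ)/def2-SVP in the gas phase. The two sides are then separated by a reaction energy that comes to -38.6 kcal/mol between the separate, relaxed molecules of the two sides, in electronic energy at PBE0-D3(BJ)/def2-TZVP//B3LYP-D3(BJ)/def2-SVP in the gas phase. Set against B3LYP-D3(BJ)/def2-SVP, PBE0-D3(BJ)/def2-TZVP//B3LYP-D3(BJ)/def2-SVP raises the barrier, counted from the separated molecules, by 1.4 kcal/mol; both barriers are in electronic energy in the gas phase.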